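In `O=c1[cH:9][cH:4][cH:1][cH:7]o1` the ring oxygen sits on C7 and the lactone carbonyl carbon sits next to C9, with C1 and C4 between these two end atoms of the ring's carbon chain. In `[CH2:3]=[C:2](NC(C)=O)C(=O)OC` the ester group and the acetamido group both sit on C2, while C3 is a bare methylene end. The step as drawn is `O=c1o[cH:7][cH:1][cH:4][cH:9]1.COC(=O)[C:2](NC(C)=O)=[CH2:3]>>COC(=O)[C@@:2]1(NC(C)=O)[C@@H:9]2C(=O)O[C@@H:7]([CH:1]=[CH:4]2)[CH2:3]1`. As drawn, from left to right, this step is a Diels-Alder reaction of a 2-pyrone with an alkene. Two bonds form, C9-C2 and C7-C3. C2-C3 drops to a single bond, and C4-C1 gains double-bond character. The drawn product `COC(=O)[C@:2]1(NC(C)=O)[CH2:3][C@@H:7]2[CH:1]=[CH:4][C@H:9]1C(=O)O2` is bicyclic, with the lactone bridge spanning a new six-membered ring, and C2 ends up as a quaternary centre.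

The forecaster reasoned that C3 should be the accessible and electron-deficient end of the alkene. It expected C7 to pair with C3, mistaking C7 for the oxygen-activated, nucleophilic end, which in this ring is C9. The forecaster likewise mistook C9 for the more electrophilic end of the ring, which is in fact C7. C2 would have to become a doubly substituted carbon, so C7-C3 should form ahead of C9-C2. The forecaster pictured a single transition state in one stage, with no intermediate. The forecaster reasoned that the lactone ring should be a sluggish diene. The forecaster thought its delocalised character would have to be given up on the way. The alkene was thought by the forecaster to lack strong activation, and both points should weigh on the barrier. A step exothermic in moderation should place the transition state midway between the two ends.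

What follows is electronic energy at B3LYP-D3(BJ)/def2-SVP in the gas phase wherever nothing else is named, with each barrier counted from the complex of the two partners. The bond orders are of Wiberg's kind, in the IAO basis and the charges are IAO charges. Take C7-C3: at 25% of the stretch of the path in which the bonds change the electronic energy at B3LYP-D3(BJ)/def2-SVP in the gas phase is 20.7 kcal/mol above the complex of the two partners, with C9-C2 at 2.89 Å (bond order 0.12), C7-C3 at 1.94 Å (0.50).

Where does the transition state lie? The transition state comes at 28% of the stretch of the path in which the bonds change. The blind forecast that the transition state would be central does not hold: judged by how far the bond changes have come at the transition state, 37% on average (under 40% early, over 60% late), the transition state is early; the per cent of the stretch says where it lies on the way, which is another measure.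

How high is the barrier? The calculation gives a barrier of 26.4 kcal/mol in electronic energy above the complex of the two partners at ωB97M-V/def2-TZVP//B3LYP-D3(BJ)/def2-SVP in the gas phase. The path's own profile has a barrier of 20.9 kcal/mol in electronic energy above the complex of the two partners at B3LYP-D3(BJ)/def2-SVP in the gas phase. The blind forecast of 23.0 kcal/mol for the barrier in electronic energy above the complex of the two partners at B3LYP-D3(BJ)/def2-SVP in the gas phase lies 2.1 kcal/mol over the calculated value.

Do the two new bonds change together or one after the other? C7-C3 reaches half of its change at 24% of the stretch of the path in which the bonds change, and C9-C2 reaches half of its change at 70% of that stretch. As to the sequence, the blind forecast that C7-C3 would change before C9-C2 along the path holds: along the path C9-C2 lags behind C7-C3. On the number of stages, the forecast that the path would run in one stage holds: the path has a single stage.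

Turn then to C9-C2: at 99% of the stretch of the path in which the bonds change the electronic energy at B3LYP-D3(BJ)/def2-SVP in the gas phase is 5.7 kcal/mol above the complex of the two partners, with C9-C2 at 1.69 Å (bond order 0.81), C7-C3 at 1.56 Å (0.96). At 99% of that stretch the path is not yet at its end: the energy there lies 8.1 kcal/mol above the minimum at the product end of the path. The step as a whole has a -2.4 kcal/mol reaction energy in electronic energy between the minima at the two ends of the path at B3LYP-D3(BJ)/def2-SVP in the gas phase. This step's reaction energy is better taken from ωB97M-V/def2-TZVP, which on the same geometries gives -11.2 kcal/mol.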